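Exam question: for the step `CC(C)[C:6]#[N+:4][O-:7].CS[C:5]#[C:2]C>>CS[c:5]1[c:6](C(C)C)[n:4][o:7][c:2]1C`, how high is the barrier at each level of theory applied to its saddle point?

The ring of atoms in which the bonds change is the place to begin. At the saddle point the reacting atoms form a ring of five atoms: C6, N4 and O7 of `CC(C)[C:6]#[N+:4][O-:7]`, and C5 and C2 of `C[C:2]#[C:5]SC`. As drawn, C6 carries the isopropyl group and is triply bonded to N4, which bears the positive formal charge and is joined to O7, the atom with the negative formal charge. C5 and C2 are joined by a triple bond; C5 carries the methylthio group and C2 the methyl group. Two bonds form, C6-C5 and O7-C2, and they close the product `CSc1c(C(C)C)noc1C`, where each of the three groups stays on its own carbon. The step drawn here, read from left to right, is a 1,3-dipolar cycloaddition of a nitrile oxide to an alkyne.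

The saddle point and the minima on both sides were optimised at B3LYP-D3(BJ)/def2-SVP in gas phase; each other level is a single point on those structures. What does going to each other level do to the barrier? How high does the barrier then stand? What reaction energy belongs to each level? Unless something else is named, an energy here is an electronic energy at B3LYP-D3(BJ)/def2-SVP in the gas phase and a barrier is counted from the separated molecules.

Four other levels are to be taken, one functional after the other and, within each, one basis set after the other. In the calculation, from B3LYP-D3(BJ)/def2-SVP to M06-2X/6-311+G(d,p)//B3LYP-D3(BJ)/def2-SVP the barrier, counted from the separated molecules, rises by 5.5 kcal/mol; both barriers are in electronic energy in the gas phase. For the second basis set with that same functional, from B3LYP-D3(BJ)/def2-SVP to M06-2X/def2-TZVP//B3LYP-D3(BJ)/def2-SVP the barrier, counted from the separated molecules, rises by 7.6 kcal/mol; both barriers are in electronic energy in the gas phase. Turning to the other functional, from B3LYP-D3(BJ)/def2-SVP to ωB97X-D/6-311+G(d,p)//B3LYP-D3(BJ)/def2-SVP the barrier, counted from the separated molecules, rises by 6.0 kcal/mol; both barriers are in electronic energy in the gas phase. With its second basis set, from B3LYP-D3(BJ)/def2-SVP to ωB97X-D/def2-SVP//B3LYP-D3(BJ)/def2-SVP the barrier, counted from the separated molecules, rises by 4.4 kcal/mol; both barriers are in electronic energy in the gas phase.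

Now the barriers themselves, in that order, with the geometry's own level at the head. With the saddle point and the minima on both sides kept as optimised at B3LYP-D3(BJ)/def2-SVP, the barrier in electronic energy above the separated molecules in the gas phase comes to 8.9 kcal/mol at B3LYP-D3(BJ)/def2-SVP, 14.4 kcal/mol at M06-2X/6-311+G(d,p), 16.5 kcal/mol at M06-2X/def2-TZVP, 14.9 kcal/mol at ωB97X-D/6-311+G(d,p) and 13.3 kcal/mol at ωB97X-D/def2-SVP.

The two sides of the drawn reaction remain. At the geometry's own level the calculation has a -81.9 kcal/mol reaction energy between the separate, relaxed molecules of the two sides, in electronic energy at B3LYP-D3(BJ)/def2-SVP in the gas phase. The next two levels give a -82.1 kcal/mol reaction energy between the separate, relaxed molecules of the two sides, in electronic energy at M06-2X/6-311+G(d,p)//B3LYP-D3(BJ)/def2-SVP in the gas phase and a -78.9 kcal/mol reaction energy between the separate, relaxed molecules of the two sides, in electronic energy at M06-2X/def2-TZVP//B3LYP-D3(BJ)/def2-SVP in the gas phase. The remaining two levels give a -82.8 kcal/mol reaction energy between the separate, relaxed molecules of the two sides, in electronic energy at ωB97X-D/6-311+G(d,p)//B3LYP-D3(BJ)/def2-SVP in the gas phase and a -87.5 kcal/mol reaction energy between the separate, relaxed molecules of the two sides, in electronic energy at ωB97X-D/def2-SVP//B3LYP-D3(BJ)/def2-SVP in the gas phase.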